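`CC(=O)[N-:9]/[N+:3](C)=[N:7]/C.C/[CH:1]=[CH:5]/C>>CC(=O)[N:9]1[N:3](C)[N:7](C)[C@H:1](C)[C@H:5]1C`

`CC(=O)[N-:9]/[N+:3](C)=[N:7]/C.CO/[CH:5]=[CH:1]/C>>CO[C@H:5]1[N:9](C(C)=O)[N:3](C)[N:7](C)[C@@H:1]1C`

Taken from left to right as drawn, the one reaction is a 1,3-dipolar cycloaddition of an azimine to an alkene and so is the other.

Both reactions have the same azimine on the left-hand side, a chain of three nitrogens. N9 carries an acetyl group and the formal negative charge, N3 carries a methyl group and the formal positive charge, and N7 carries a methyl group and is double-bonded to N3. Beside the azimine stands an alkene with a double bond between C1 and C5. In the methyl member, that alkene has a methyl group on C1 and another on C5. In the methoxy member, it has a methyl group on C1 and a methoxy group on C5. The right-hand side of each reaction is one molecule, a five-membered ring of N9, N3, N7, C1 and C5, with no formal charges. Two bonds stand there that the left-hand side lacks: N7-C1 and N9-C5. The double bonds are gone: N7-N3 drops to a single bond, and C1-C5 drops to a single bond. The one group that is changed is the one on C5: methyl in the methyl member, methoxy in the methoxy member. On both sides of each reaction it sits directly on C5, an atom whose bonds change. In the methoxy member, its oxygen is the atom bonded to C5. On the right-hand side, C5 is the ring carbon between N9 and C1.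

Lower means more negative or less positive, and a lower member is named only where the two differ by more than 1.0 kcal/mol; the level B3LYP-D3(BJ)/def2-SVP and the gas phase are common to the four reaction energies; neither kind of energy has structures of its own: structures and harmonic frequencies are those of B3LYP-D3(BJ)/def2-SVP; for both members the reaction energy is taken between the separate, relaxed molecules of the two sides, right-hand side less left-hand side; free energy is meant at 298.15 K, with each molecule as an ideal gas at 1 atm; a product that is one molecule has less free motion than the two reactants had, and only the free energy counts that loss of entropy.

The methyl member's reaction energy in electronic energy amounts to -44.2 kcal/mol, the methoxy member's to -50.6 kcal/mol; the two differ by 6.4 kcal/mol, with the methoxy member the lower.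

In free energy, -25.1 kcal/mol is computed as the reaction energy of the methyl member, -31.5 kcal/mol as that of the methoxy member, so that the methoxy member lies 6.4 kcal/mol lower.

Subtracting the methyl member's reaction energy from the methoxy member's gives the energy of a formal exchange: the methoxy member's reaction forwards, the methyl member's backwards.

The shifts from electronic energy to free energy are +19.1 kcal/mol (the methyl member) and +19.1 kcal/mol (the methoxy member): the difference stays at -6.4 kcal/mol, the same to the tenth.

For 289 pairs from 214 reactions of the class, this change of the kind of energy shifts a reaction energy by 19.2 kcal/mol and the difference within a pair by 0.6 kcal/mol, median sizes; in eight pairs out of ten the difference changes by at most 1.0 kcal/mol; for the 224 pairs that can be ranked in electronic energy, the ranking in free energy is the same in 208, reversed in none and too close to call in 16; that count includes this pair.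

If a further pair from the class is to be judged, carry the difference in electronic energy over unchanged; eight times out of ten the difference in free energy lies within 1.0 kcal/mol of that; the lower member stays the lower in 208 of 224 pairs that can be ranked; single reaction energies are shifted at least twice as much, 19.2 kcal/mol against 0.6 kcal/mol in the median; the accuracy of the harmonic treatment is not what these counts test.

The rule holds exactly here: the difference is the same to the tenth at both settings; the methoxy member stays the lower member, in electronic energy and in free energy.

How often such an estimate holds was counted on some computed cases of the class; for further cases it may hold less often.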